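`CN(C)C(=O)C(C)(C)[C:6]#[CH:7].C[S:5][OH:9]>>CN(C)C(=O)C(C)(C)/[CH:6]=[CH:7]/[S@:5](C)=[O:9]`

`CC(C)(c1cccc(Cl)c1)[C:6]#[CH:7].C[S:5][OH:9]>>CC(C)(c1cccc(Cl)c1)/[CH:6]=[CH:7]/[S@:5](C)=[O:9]`

The pair shown is made of two reactions of a single class: from left to right as drawn, a syn addition of a sulfenic acid to an alkyne over five centres, giving the vinyl sulfoxide each time.

Same in both: the acid on the left-hand side, with a methyl group and O9 on S5 and H9 on O9, and the terminal alkyne unit, C6 triple-bonded to C7, with C7 carrying its own hydrogen. The left-hand side of the dimethylcarbamoyl member is that acid plus the alkyne bearing the dimethylcarbamoyl group; the left-hand side of the 3-chlorophenyl member is the acid plus the alkyne bearing the 3-chlorophenyl group. Each right-hand side is one molecule, the vinyl sulfoxide.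

Bonds, for both members: C6-H9 and C7-S5 are new on the right-hand side, and O9-H9 is gone. C6-C7 is triple on the left-hand side and double on the right-hand side. The sulfur-oxygen bond is drawn single on the left-hand side and double on the right-hand side.

The one changed group hangs on the carbon bonded to C6, a carbon that also bears two methyl groups. In the dimethylcarbamoyl member, that carbon holds the carbonyl carbon of the group, whose nitrogen bears two methyl groups. In the 3-chlorophenyl member, it holds a ring carbon of the benzene ring, with chlorine in the meta position. So the changed group stands on neither C6 nor C7: on each side of each reaction, it is one carbon removed from C6.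

Lower means more negative or less positive, and a lower member is named only where the two differ by more than 1.0 kcal/mol; the reaction energies compared are electronic ones, for the gas phase; the four numbers rest on the structures optimised at B3LYP-D3(BJ)/def2-SVP; a reaction energy is, for both members, the difference between the separate, relaxed molecules of the two sides, left-hand side subtracted from right-hand side.

At B3LYP-D3(BJ)/def2-SVP the dimethylcarbamoyl member shows a reaction energy of -26.1 kcal/mol, the 3-chlorophenyl member one of -26.5 kcal/mol; neither is named as the lower, since 0.4 kcal/mol is too close to call.

The dimethylcarbamoyl member's reaction energy at B3LYP-D3(BJ)/def2-TZVP amounts to -31.6 kcal/mol, the 3-chlorophenyl member's to -32.7 kcal/mol; the two differ by 1.1 kcal/mol, with the 3-chlorophenyl member the lower.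

The difference, the 3-chlorophenyl member's reaction energy less the dimethylcarbamoyl member's, is what a formal exchange would cost or give: the 3-chlorophenyl member's reaction forwards together with the dimethylcarbamoyl member's backwards.

The dimethylcarbamoyl member's reaction energy shifts by -5.5 kcal/mol between B3LYP-D3(BJ)/def2-SVP and B3LYP-D3(BJ)/def2-TZVP; the 3-chlorophenyl member's shifts by -6.2 kcal/mol: the difference goes from -0.4 kcal/mol to -1.1 kcal/mol, a change of 0.7 kcal/mol.

Within the class (217 counted pairs from 172 reactions), this change of level shifts a reaction energy by 5.9 kcal/mol and the difference within a pair by 0.4 kcal/mol, median sizes; in eight pairs out of ten the difference changes by at most 1.2 kcal/mol; for the 144 pairs that can be ranked at B3LYP-D3(BJ)/def2-SVP, the ranking at B3LYP-D3(BJ)/def2-TZVP is the same in 120, reversed in none and too close to call in 24; this pair was itself counted.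

Given a further pair from this class, the difference at B3LYP-D3(BJ)/def2-SVP is kept as the estimate at B3LYP-D3(BJ)/def2-TZVP, with 1.2 kcal/mol either way covering eight cases out of ten; the lower member stays the lower in 120 of 144 pairs that can be ranked; single reaction energies are shifted at least twice as much, 5.9 kcal/mol against 0.4 kcal/mol in the median; the accuracy of either level is not what these counts test.

For this pair the rule is off by 0.7 kcal/mol, a miss within the 1.2 kcal/mol that covers eight pairs in ten; and a ranking is possible at B3LYP-D3(BJ)/def2-TZVP (the 3-chlorophenyl member lower) but not at B3LYP-D3(BJ)/def2-SVP.

How often such an estimate holds was counted on some computed cases of the class; for further cases it may hold less often.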